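Notes to self on this ring closure, starting from the drawing. One partner is `[CH:1]#[N+:6][NH-:4]`. C1 carries a single hydrogen and a triple bond to N6, N6 has the formal plus charge, and N4 carries a single hydrogen and the formal minus charge. Neither end of this molecule has any group on it beyond that hydrogen. The other partner is `CCOC[C:2]#[CH:3]`, a terminal alkyne. C3 carries a single hydrogen. C2 carries the whole ethoxymethyl group, with its methylene right next to the triple bond and the ether oxygen on the other side of that methylene.

So the two ends of the first molecule differ by their atoms, carbon against nitrogen, and the two ends of the alkyne differ by what they carry, hydrogen against ethoxymethyl. Each end of one molecule has to bond to an end of the other, and there are exactly two ways to pair them up.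

In the substituted carbon at carbon path, C1-C2 and N4-C3 form: `[CH:1]#[N+:6][NH-:4].CCOC[C:2]#[CH:3]>>CCOC[c:2]1[cH:1][n:6][nH:4][cH:3]1`. The ring that closes is `CCOC[c:2]1[cH:1][n:6][nH:4][cH:3]1`, where C2 stands between C1 and C3 and touches neither nitrogen. In the substituted carbon at nitrogen path, C1-C3 and N4-C2 form: `[CH:1]#[N+:6][NH-:4].CCOC[C:2]#[CH:3]>>CCOC[c:2]1[nH:4][n:6][cH:1][cH:3]1`. That ring is `CCOC[c:2]1[cH:3][cH:1][n:6][nH:4]1`, where C2 is bonded directly to N4 and to C3. Both drawn products have a ring of five atoms with N4 and N6 side by side in it, and the hydrogen on N4 stays there in both drawings.

From the structures alone, what should separate the two pairings? The forecaster reasoned that the highest occupied orbital of the charged partner would be weighted on C1. It reasoned that the lowest unoccupied orbital of the alkyne would be weighted on C3. The forecaster judged that the best orbital match would pair C1 with C3 and N4 with C2. The forecaster argued that the ethoxymethyl group on C2 would be better accommodated next to N4 than next to C1. The forecaster expected that the substituted carbon at nitrogen path would have the lower barrier.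

Energies are given in electronic energy at ωB97M-V/def2-TZVP//B3LYP-D3(BJ)/def2-SVP in the gas phase and a barrier is counted from the separated molecules, unless something else is named. The blind forecast that the substituted carbon at nitrogen path would have the lower barrier does not hold: the barrier in electronic energy above the separated molecules at ωB97M-V/def2-TZVP//B3LYP-D3(BJ)/def2-SVP in the gas phase on the substituted carbon at nitrogen path, 7.5 kcal/mol, and that on the substituted carbon at carbon path, 8.4 kcal/mol, are about the same. Side by side, the barrier in electronic energy above the separated molecules at ωB97M-V/def2-TZVP//B3LYP-D3(BJ)/def2-SVP in the gas phase of the substituted carbon at carbon path and that of the substituted carbon at nitrogen path lie 0.9 kcal/mol apart, which counts as about the same. The substituted carbon at nitrogen path and the substituted carbon at carbon path lie too close to name a winner.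

Next, what each saddle point looks like. At each one the reacting atoms form a ring of five atoms. Charges are IAO charges and bond orders are Wiberg bond orders in the IAO basis, at B3LYP-D3(BJ)/def2-SVP. The transition state is early in both paths. The two paths are about the same in the mean share of their change in bond order that the two forming bonds have made and the charge on C1, all at the transition state.

Where do the two saddle points differ? How evenly the two new bonds are being made is the question to start with. For the pairing that puts C1 on C2, C1-C2 and N4-C3 are about equally far along at the transition state of the substituted carbon at carbon path. The synchronicity at the transition state of the substituted carbon at carbon path, 0.98, is larger than that at the transition state of the substituted carbon at nitrogen path, 0.87.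

Then the atoms at the other contacts. At the nitrogen end of the new bonds, the charge on N4 at the transition state of the substituted carbon at carbon path, -0.34 e, is more positive than that at the transition state of the substituted carbon at nitrogen path, -0.37 e. The two alkyne carbons carry -0.24 e on C3 at the transition state of the substituted carbon at nitrogen path and -0.04 e on C2. Those two carbons on the rival pairing carry -0.22 e on C3 at the transition state of the substituted carbon at carbon path and -0.07 e on C2.

What about the two rings once they are closed? The reaction energy in electronic energy between the separate, relaxed molecules of the two sides at ωB97M-V/def2-TZVP//B3LYP-D3(BJ)/def2-SVP in the gas phase on the substituted carbon at carbon path, -111.3 kcal/mol, is higher than that on the substituted carbon at nitrogen path, -113.6 kcal/mol. One last pair of barriers goes in these notes: the barrier in electronic energy above the separated molecules at B3LYP-D3(BJ)/def2-SVP in the gas phase on the substituted carbon at nitrogen path, 4.4 kcal/mol, is lower than that on the substituted carbon at carbon path, 5.5 kcal/mol.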